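Start with what sits on the atoms that will react. The azide is `C[N:2]=[N+:8]=[N-:5]`: a methyl group on N2, the middle nitrogen N8, and a bare end at N5. The alkene is `C1C[CH:4]=[C:3](C2OCCO2)C1`, a five-membered carbon ring with its double bond between C3 and C4. C3 carries the acetal group, another five-membered ring with two oxygens, joined through the carbon between those oxygens. C4 carries one hydrogen, and each alkene carbon has a ring methylene next to it. One end of the alkene has the extra group and the other end has none, and one end of the azide has a methyl while the other end is bare.

What a synthetic chemist wants to know is plain: which end of the azide goes to which carbon, and how do the two transition states compare? The two ends of the azide must meet the two alkene carbons, and that can happen in two ways. On path 2, N2-C3 and N5-C4 form, as drawn in `C[N:2]=[N+:8]=[N-:5].C1C[CH:4]=[C:3](C2OCCO2)C1>>C[N:2]1[N:8]=[N:5][C@@H:4]2CCC[C@:3]12C1OCCO1`, giving `C[N:2]1[N:8]=[N:5][C@@H:4]2CCC[C@@:3]21C1OCCO1`. On path 1, N2-C4 and N5-C3 form, as drawn in `C[N:2]=[N+:8]=[N-:5].C1C[CH:4]=[C:3](C2OCCO2)C1>>C[N:2]1[N:8]=[N:5][C@:3]2(C3OCCO3)CCC[C@H:4]12`, giving `C[N:2]1[N:8]=[N:5][C@:3]2(C3OCCO3)CCC[C@H:4]12`. In both products a new five-membered ring of three nitrogens and two carbons is fused to the carbon ring, with N8 in the middle of the nitrogen chain. C3-C4 drops to a single bond, and N2-N8 drops to a single bond. The acetal group stays as drawn. On path 2, the methyl on N2 and the acetal group on C3 end up on atoms bonded to each other. On path 1, N2 with its methyl is bonded to C4 with its hydrogen, and the bare N5 is bonded to C3 with the acetal group.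

The forecaster reasoned that path 2 would push the methyl and acetal groups toward each other at the transition state. It judged that path 1 would be the natural pairing, with the small bare nitrogen against the substituted carbon and the methyl against the carbon with the hydrogen. The forecaster thought that the acetal group would be only a weak acceptor with no conjugation to the double bond. It reasoned that the bare nitrogen would be the more electrophilic end of the azide and that it would tend to pair with C3 as the more electron-rich carbon. Both arguments should point the same way, and neither should be large. The forecaster expected that path 1 would have the lower barrier.

Here the level is ωB97M-V/def2-TZVP//B3LYP-D3(BJ)/def2-SVP in the gas phase, energies are told in electronic energy and a barrier is measured from the separated molecules, save where something else is named. The blind forecast that path 1 would have the lower barrier does not hold: the barrier in electronic energy above the separated molecules at ωB97M-V/def2-TZVP//B3LYP-D3(BJ)/def2-SVP in the gas phase on path 2, 17.3 kcal/mol, and that on path 1, 16.9 kcal/mol, are about the same.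

That leaves the two transition states themselves, each with the reacting atoms in a ring of five. On path 2, N5-C4 at the transition state of path 2, 2.13 Å, is shorter than N2-C3, 2.20 Å. With the pairing the other way round on path 1, N5-C3 at the transition state of path 1, 2.21 Å, is longer than N2-C4, 2.17 Å. By bond order is meant the Wiberg bond order in the IAO basis, by charge the IAO charge, at B3LYP-D3(BJ)/def2-SVP. At the transition state of path 1, N2-C4 and N5-C3 are about equally far along. For the position along the reaction, the transition state is early in both paths. Turning to the nitrogens, the two paths are about the same in the charge on N2 and the charge on N5, all at the transition state. On the alkene carbons, path 2 has a charge of 0.02 e on C3 at the transition state of path 2 and a charge of -0.14 e on C4. Path 1 has a charge of -0.02 e on C3 at the transition state of path 1 and a charge of -0.09 e on C4.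

Now the gap between the two transition states. The barrier in electronic energy above the separated molecules at ωB97M-V/def2-TZVP//B3LYP-D3(BJ)/def2-SVP in the gas phase of path 1 and that of path 2 lie 0.4 kcal/mol apart, which counts as about the same. Path 1 and path 2 lie too close to name a winner. For the finished rings, the reaction energy in electronic energy between the separate, relaxed molecules of the two sides at ωB97M-V/def2-TZVP//B3LYP-D3(BJ)/def2-SVP in the gas phase on path 2, -37.3 kcal/mol, and that on path 1, -37.3 kcal/mol, are about the same. With the method that produced the geometries, the barrier in electronic energy above the separated molecules at B3LYP-D3(BJ)/def2-SVP in the gas phase on path 2, 10.7 kcal/mol, and that on path 1, 11.2 kcal/mol, are about the same.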